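`c1cncc([N+:3]([CH-:6][CH:8]=[CH2:5])=[CH2:7])c1`

What has to be known before any number means anything? Begin with what is drawn. N3 bears a positive formal charge and three substituents: a pyridine ring, bonded through the ring carbon meta to the ring nitrogen; C7, a methylene end joined to N3 by a double bond; and C6, the carbon bearing the negative formal charge. C6 in turn carries the vinyl group, made up of C8 and its methylene end C5. Neither C5 nor C7 bears any substituent, and the pyridine ring stands on N3, in the chain that links them. The step as drawn is `c1cncc([N+:3]([CH-:6][CH:8]=[CH2:5])=[CH2:7])c1>>c1cncc([N:3]2[CH:6]=[CH:8][CH2:5][CH2:7]2)c1`. The step drawn here, read from left to right, is a 1,5-electrocyclisation of a C-vinyl azomethine ylide.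

Now compare the two sides. C7-C5 is the new bond. The product has a five-membered ring. In the drawing, N3-C7 drops to a single bond, C8-C5 drops to a single bond, and C6-C8 rises to a double bond.

That much is bookkeeping. What remains open? How high is the saddle point between these two structures, from which zero is the height taken, and does the height move when the method changes? A height needs a convention: unless something else is named, an energy here is an electronic energy at ωB97M-V/def2-TZVP on geometries from B3LYP-D3(BJ)/def2-SVP in the gas phase, and a barrier is counted from the reactant at its lowest located minimum.

Closing C7-C5 takes a 7.3 kcal/mol barrier in electronic energy above the reactant at its lowest located minimum at ωB97M-V/def2-TZVP//B3LYP-D3(BJ)/def2-SVP in the gas phase. A sceptic asks about the zero next. Is the lowest minimum of the reactant the place where this path begins? The path has a minimum of its own at its reactant end, and the same saddle point carries an 8.1 kcal/mol barrier in electronic energy above the minimum at the reactant end of the path at ωB97M-V/def2-TZVP//B3LYP-D3(BJ)/def2-SVP in the gas phase.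

What happens to the height when the method changes and the geometries stay as they are? On the geometries optimised at B3LYP-D3(BJ)/def2-SVP, the saddle point's and those of the minima on both sides, the barrier in electronic energy above the reactant at its lowest located minimum in the gas phase comes to 8.7 kcal/mol at B3LYP-D3(BJ)/def2-SVP, 9.3 kcal/mol at B3LYP/6-31G(d), 8.1 kcal/mol at PBE0-D3(BJ)/def2-TZVP and 7.3 kcal/mol at ωB97M-V/def2-TZVP. Each of those values can also be set against the level that produced the geometries. Going from B3LYP-D3(BJ)/def2-SVP to B3LYP/6-31G(d)//B3LYP-D3(BJ)/def2-SVP, in electronic energy in the gas phase, moves the barrier, counted from the reactant at its lowest located minimum, by 0.6 kcal/mol, which counts as about the same. Likewise, going from B3LYP-D3(BJ)/def2-SVP to PBE0-D3(BJ)/def2-TZVP//B3LYP-D3(BJ)/def2-SVP, in electronic energy in the gas phase, moves the barrier, counted from the reactant at its lowest located minimum, by 0.6 kcal/mol, which counts as about the same.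

One question is left: where does the step lead once the ring has closed? The closure shows a reaction energy in electronic energy between the minima at the two ends of the path at B3LYP-D3(BJ)/def2-SVP in the gas phase that comes to -43.7 kcal/mol. It also shows a reaction energy in electronic energy between the minima at the two ends of the path at ωB97M-V/def2-TZVP//B3LYP-D3(BJ)/def2-SVP in the gas phase that comes to -48.4 kcal/mol.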